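`COC(=O)[C:5](CO)=[CH2:8].C[C:4](=[O:9])[O:7][OH:3]`

I start with what is drawn. C5 carries an ester group and a hydroxymethyl group. C8 is a bare methylene end, joined to C5 by the double bond. On the other partner, O3 bears H3 and is bonded to O7. O7 sits on C4, and C4 also holds O9 and a methyl group. Here is the reaction as drawn: `COC(=O)[C:5](CO)=[CH2:8].C[C:4](=[O:9])[O:7][OH:3]>>COC(=O)[C@:5]1(CO)[CH2:8][O:3]1.C[C:4]([OH:9])=[O:7]`. The step drawn here, read from left to right, is an epoxidation of an alkene by a peracid (the Prilezhaev reaction).

Now I read off the changes. C8-O3 forms. C5-O3 forms. O3-O7 breaks. O3-H3 breaks and H3-O9 forms. C8-C5 drops to a single bond. C4-O9 drops to a single bond. O7-C4 rises to a double bond. I commit to that list.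

The forecaster reasoned that the ester group on C5 would make the alkene a poorer nucleophile toward the electrophilic oxygen. It reasoned that this should raise the barrier. The forecaster thought the hydroxymethyl group would offset this only in part. The forecaster reasoned that O3 would engage the double bond with O3-H3 still intact. It expected O3-H3 to shift only as O3-O7 finally ruptured. It concluded that the C5-O3 change would lead. The forecaster reasoned that the deactivated alkene should give a central transition state. The forecaster expected one transition state with all bond changes overlapping, in one stage.

I need numbers now. What follows is electronic energy at B3LYP-D3(BJ)/def2-SVP in the gas phase, with each barrier counted from the complex of the two partners, wherever nothing else is named. Bond orders are Wiberg bond orders in the IAO basis and charges are IAO charges.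

How high is the barrier? The calculation gives a barrier that comes to 28.9 kcal/mol in electronic energy above the complex of the two partners at ωB97M-V/def2-TZVP//B3LYP-D3(BJ)/def2-SVP in the gas phase, and beside it stands a barrier that comes to 19.1 kcal/mol in electronic energy above the complex of the two partners at B3LYP-D3(BJ)/def2-SVP in the gas phase. The blind forecast of 18.0 kcal/mol for the barrier in electronic energy above the complex of the two partners at B3LYP-D3(BJ)/def2-SVP in the gas phase proved 1.1 kcal/mol too low, which counts as a hit.

I go to the top of the climb. I read the bonds at O3 and at H3 there. 34% into the stretch of the path in which the bonds change, the electronic energy at B3LYP-D3(BJ)/def2-SVP in the gas phase stands at 19.1 kcal/mol above the complex of the two partners; C8-O3 is 2.02 Å long (bond order 0.35), C5-O3 is 2.13 Å long (0.25), H3-O9 is 1.66 Å long (0.13), O3-H3 is 1.00 Å long (0.73), O3-O7 is 1.84 Å long (0.51).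

Where does the transition state lie? 34% of the stretch of the path in which the bonds change lies before the transition state. The blind forecast that the transition state would be central does not hold: early or late is judged here by the bond orders: on average the several forming and breaking bonds have come 26% of their way at the transition state (early under 40%, late over 60%), which makes it early; the place on the way, in per cent of the stretch, is a second measure.

Which has come further at that point, O3-O7 or O3-H3? At the transition state, O3-O7 is further along than O3-H3.

Do the bonds move in one stretch or in separate stretches? The blind forecast that the path would run in one stage holds: along the path the bonds change in one stage.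

And the sequence of C5-O3 and O3-H3? The forecast that C5-O3 would change before O3-H3 along the path holds: along the path C5-O3 changes before O3-H3. I want the marks for these two bonds. C5-O3 has made half of its change by 57% of the stretch of the path in which the bonds change, and O3-H3 has made half of its change by 85% of that stretch.

H3 has two bonds to ask about. Along the path O3-H3 and H3-O9 change together.

Next I watch H3 between O3 and O9 once more. 99% into the stretch of the path in which the bonds change, the electronic energy at B3LYP-D3(BJ)/def2-SVP in the gas phase stands at 28.7 kcal/mol below the complex of the two partners; C8-O3 is 1.45 Å long (bond order 0.92), C5-O3 is 1.59 Å long (0.81), H3-O9 is 1.02 Å long (0.68), O3-H3 is 1.57 Å long (0.17), O3-O7 is 2.37 Å long (0.02).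

The point at 99% of that stretch is not the path's end: its energy stands 21.2 kcal/mol above the minimum at the product end of the path. I end on a reaction energy of -49.9 kcal/mol in electronic energy between the minima at the two ends of the path at B3LYP-D3(BJ)/def2-SVP in the gas phase.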